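Groups at the reacting atoms, read straight off the drawing: `C[C:1]#[N+:5][N-:3][C:2](c1ccc(C(F)(F)F)cc1)=[CH2:4]>>C[C:1]1=[N:5][N:3]=[C:2](c2ccc(C(F)(F)F)cc2)[CH2:4]1`. The step drawn here, read from left to right, is a 1,5-electrocyclisation of an N-vinyl nitrile imine.

C1 carries a methyl group and has a triple bond to N5. N5 holds the formal plus charge and its neighbour N3 the formal minus charge, so the reactant is a neutral molecule with opposite charges on two adjacent nitrogens. N3 has two bonds as drawn, one to N5 and one to C2, and neither nitrogen carries a substituent of its own. C2 is the vinyl carbon: it bears the aryl group, a phenyl ring with a trifluoromethyl group para to C2, and it has a double bond to C4. C4 is a bare methylene end with two hydrogens on it. The open chain reads C1, N5, N3, C2, C4, with the methyl-bearing carbon at one terminus and the methylene at the other.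

Now the bonds between those atoms. C1-C4 forms, joining the two termini of the chain. C2-C4 drops to a single bond. N3-C2 rises to a double bond. C1-N5 drops to a double bond. The product is a five-membered ring of three carbons and two nitrogens, with both formal charges gone. C1 keeps its methyl group, C2 keeps its aryl group, and C4 is now a methylene between them.

Counted from the reactant at its lowest located minimum: electronic energies, gas phase, geometries from B3LYP-D3(BJ)/def2-SVP throughout. From B3LYP-D3(BJ)/def2-SVP to B3LYP-D3(BJ)/def2-TZVP this step's barrier goes from 17.5 kcal/mol to 16.2 kcal/mol: by -1.3 kcal/mol. That move has a median of -1.2 kcal/mol in its class (100 steps computed alike) and runs from -1.5 kcal/mol to -0.8 kcal/mol in eight of ten: this step lies inside that span. A next step of this class computed alike: its barrier at B3LYP-D3(BJ)/def2-SVP plus the class's median, give or take 0.4 kcal/mol, is what to expect at B3LYP-D3(BJ)/def2-TZVP: it held in eight of ten or more of these steps. On this step itself 17.5 kcal/mol with the median added gives 16.3 kcal/mol, 0.1 kcal/mol from the 16.2 kcal/mol at B3LYP-D3(BJ)/def2-TZVP: within that allowance; without the median added the miss is 1.3 kcal/mol; this step is itself among the 100 steps counted.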